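`N[c:3]1[nH][n:8][cH:5][c:1]1O`

Question: how high is the barrier for closing the bond C3-N8 in `Nc1[nH]ncc1O`, and by how much does that number move when the level of theory is changed?

Answer. At the saddle point the reacting atoms C3, C1, C5 and N8 form a ring, and the whole step turns on it; the forming bond also closes a smaller ring of three atoms, made of C3, N8 and the spectator NH nitrogen. The starting molecule, with labels `N[c:3]1[nH][n:8][cH:5][c:1]1O`, is a five-membered ring of three carbons and two nitrogens. C3 carries the amino group and is bonded to the ring nitrogen that bears a hydrogen. That nitrogen is bonded to N8, N8 to C5, C5 to C1, and C1, which carries the hydroxyl group, is bonded back to C3. C3 and N8 are therefore both neighbours of the same nitrogen and have no bond to each other. In the product, `N[C:3]12N[N:8]1[CH:5]=[C:1]2O`, the bond C3-N8 forms across the ring. The product is drawn as two fused rings that share this new bond. The complete change is `N[c:3]1[nH][n:8][cH:5][c:1]1O>>N[C:3]12N[N:8]1[CH:5]=[C:1]2O`.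

The saddle point and the minima on both sides of it were optimised at B3LYP-D3(BJ)/def2-SVP; every other level named below is a single point on those geometries. Three things are open. What does the dispersion term do to the barrier? What does the change to the other level do to it? And how high is the barrier in each case?

The convention comes before any energy: barriers are counted from the minimum at the reactant end of the path; unless something else is named they are given in electronic energy, in the gas phase, at B3LYP-D3(BJ)/def2-SVP.

On the dispersion term, at B3LYP-D3(BJ)/def2-SVP, in electronic energy, the D3(BJ) dispersion term moves the barrier, counted from the minimum at the reactant end of the path, by 0.4 kcal/mol, which counts as about the same.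

For the step to the remaining level, in electronic energy in the gas phase, the change from B3LYP-D3(BJ)/def2-SVP to M06-2X/def2-TZVP//B3LYP-D3(BJ)/def2-SVP lowers the barrier, counted from the minimum at the reactant end of the path, by 2.1 kcal/mol.

Now the barriers themselves, as the calculation has them: the barrier in electronic energy above the minimum at the reactant end of the path in the gas phase, always with the saddle point and the minima on both sides as optimised at B3LYP-D3(BJ)/def2-SVP, comes to 93.9 kcal/mol at B3LYP-D3(BJ)/def2-SVP, 93.5 kcal/mol at B3LYP/def2-SVP and 91.8 kcal/mol at M06-2X/def2-TZVP.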